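A: Start with what the forecaster had. It saw the open chain `[H]/[N:8]=[C:2](N)\[C:3](N)=[N:9]\O`, the ring product `N[c:3]1[n:9](O)[nH:8][c:2]1N`, the list of bonds that change, the method and the medium. It saw no energy, no distance and no bond order from the calculation.

B: What do the drawings alone say?

A: C2 and C3 are joined, and each carries an amino group. C2 is doubly bonded to N8, which bears a hydrogen. C3 is doubly bonded to N9, which bears the hydroxyl group. In the product N9-N8 forms, so a ring of four atoms closes.

B: How did the forecaster get from there to a barrier?

A: The forecaster pictured a four-electron ring closure of a chain with nitrogen at both ends. The forecaster reasoned that a pi bond and conjugation would be traded for a sigma bond in a small ring. It reasoned that the new nitrogen-nitrogen bond would be weak, and that the lone pairs on the two ring nitrogens would repel. The forecaster held that the amino groups would stabilize the open chain more than the ring. The forecaster argued that the hydroxyl group would take electron density from N9. The forecaster concluded that the barrier should lie above that of the all-carbon case.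

B: And the look of the transition state?

A: The forecaster expected a saddle point close to the ring in character. It thought that the two nitrogens should already be drawn together there, and that the substituents on them would be largely rotated.

B: Then the geometry. Where does the calculation put the nitrogens?

A: The calculation gives N9-N8 measuring 1.88 Å at the transition state, against N9-N8 measuring 1.51 Å at the product end of the path. The saddle point carries a single imaginary frequency of 445i cm-1, and the path has a single stage.

B: How far along is the bonding? Say what your measures are.

A: For these, charges are IAO charges and bond orders are Wiberg bond orders in the IAO basis, at B3LYP-D3(BJ)/def2-SVP. The calculation gives an N9-N8 bond order of 0.66 at the transition state, and N9-N8 stands at 68% of its change in bond order.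

B: And the other three ring bonds?

A: The calculation finds a C3-N9 bond order of 1.14, a C3-C2 bond order of 1.47 and a C2-N8 bond order of 1.17.

B: Do the charges on the two nitrogens move?

A: The calculation has N9 with a charge of -0.19 e at the reactant end of the path and N8 with a charge of -0.49 e. At the saddle point it has N9 with a charge of -0.08 e at the transition state and N8 with a charge of -0.39 e.

B: Now the energies. Which convention?

A: One sentence on that: unless something else is named, an energy here is an electronic energy at ωB97M-V/def2-TZVP on geometries from B3LYP-D3(BJ)/def2-SVP in the gas phase, and a barrier is counted from the minimum at the reactant end of the path. According to the calculation, on this one geometry the barrier in electronic energy above the minimum at the reactant end of the path in the gas phase comes to 73.4 kcal/mol at B3LYP-D3(BJ)/def2-SVP, 76.4 kcal/mol at M06-2X/def2-TZVP and 74.4 kcal/mol at ωB97M-V/def2-TZVP.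

B: And the ring itself, relative to the chain?

A: The calculation gives a reaction energy of 59.5 kcal/mol in electronic energy between the minima at the two ends of the path at ωB97M-V/def2-TZVP//B3LYP-D3(BJ)/def2-SVP in the gas phase.

B: Take the guesses one at a time. The distance?

A: On the forming bond, the blind forecast of 1.95 Å for N9-N8 at the transition state came out 0.07 Å too long, which counts as a hit.

B: The position along the path?

A: There, the blind forecast that the transition state would be late holds: this is a late transition state.

B: And the height?

A: On the height, the blind forecast of 48.0 kcal/mol for the barrier in electronic energy above the minimum at the reactant end of the path at ωB97M-V/def2-TZVP//B3LYP-D3(BJ)/def2-SVP in the gas phase came out 26.4 kcal/mol too low.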